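What kind of step is `Br[C:5]#[N+:7][O-:4].c1ccc([C:2]2=[CH:9]CCC2)nc1>>Br[C:5]1=[N:7][O:4][C@@:2]2(c3ccccn3)CCC[C@@H:9]12`, and how does it run from left to right?

The step drawn here, read from left to right, is a 1,3-dipolar cycloaddition of a nitrile oxide to an alkene.

Take it slowly and start at the reactant end, with the two molecules atom by atom. In `Br[C:5]#[N+:7][O-:4]`, C5 carries the bromine and is triply bonded to N7. N7 bears a positive formal charge and is joined to O4, which bears a negative one. In `c1ccc([C:2]2=[CH:9]CCC2)nc1`, a five-membered carbon ring holds a double bond between C2 and C9. C2 also carries a pyridine ring, attached through the ring carbon next to the nitrogen, and C9 carries a hydrogen.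

Now compare the right-hand side, `Br[C:5]1=[N:7][O:4][C@@:2]2(c3ccccn3)CCC[C@@H:9]12`. C5 is bonded to C9 and O4 is bonded to C2, so two bonds form, C5-C9 and O4-C2. C9-C2 drops to a single bond. C5-N7 is drawn triple on the left and double on the right. The atoms C5, N7, O4, C2 and C9 now make up a new five-membered ring, which shares the C2-C9 edge with the old carbon ring. C2 now carries the pyridine ring and O4, and C9 carries its hydrogen and C5. The bromine stays on C5, and the product as drawn carries no formal charges.

With the atoms named, we can walk along the path. One convention for the walk: unless the sentence names something else, read every energy as electronic energy at B3LYP-D3(BJ)/def2-SVP in the gas phase and every barrier as measured from the complex of the two partners. And one for the bonds: by bond order is meant the Wiberg bond order in the IAO basis, by charge the IAO charge.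

The atoms to look at are C5 and C9, and O4 and C2; these pairs carry the new bonds. 3% into the stretch of the path in which the bonds change, the electronic energy at B3LYP-D3(BJ)/def2-SVP in the gas phase stands at 7.9 kcal/mol above the complex of the two partners; C5-C9 is 2.50 Å long (bond order 0.08), O4-C2 is 2.72 Å long (0.04).

Where does the transition state lie on this path? The transition state is reached at 20% of the stretch of the path in which the bonds change.

How high does it stand? The saddle point has a barrier of 10.3 kcal/mol above the complex of the two partners, in electronic energy at B3LYP-D3(BJ)/def2-SVP in the gas phase. Beside that stands a barrier of 13.7 kcal/mol above the complex of the two partners, in electronic energy at ωB97M-V/def2-TZVP//B3LYP-D3(BJ)/def2-SVP in the gas phase. Judged by how far the bond changes have come at the transition state, 20% on average (under 40% early, over 60% late), the transition state is early; the per cent of the stretch says where it lies on the way, which is another measure.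

Do the two new bonds change together or one after the other? Along the path C5-C9 changes before O4-C2. The path runs in one stage.

Look once more at C5-C9 and O4-C2. 26% into the stretch of the path in which the bonds change, the electronic energy at B3LYP-D3(BJ)/def2-SVP in the gas phase stands at 9.8 kcal/mol above the complex of the two partners; C5-C9 is 2.16 Å long (bond order 0.34), O4-C2 is 2.52 Å long (0.17). The point at 26% of that stretch is not the path's end: its energy stands 55.6 kcal/mol above the minimum at the product end of the path. The step comes with a -45.8 kcal/mol reaction energy between the minima at the two ends of the path, in electronic energy at B3LYP-D3(BJ)/def2-SVP in the gas phase. For steps of this kind the more reliable ωB97M-V/def2-TZVP puts the reaction energy about 10 kcal/mol lower than B3LYP-D3(BJ)/def2-SVP does, which would make it about -56 kcal/mol for this step.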